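Which groups sit on the reacting atoms can be read straight off the drawing: `CC(=O)OC[C:7](=O)[O:9]/[C:8](C)=[CH:4]\[C:3](C(F)(F)F)=[O:5]>>CC(=O)OC[C:7](=O)[O:5]/[C:3](C(F)(F)F)=[CH:4]\[C:8](C)=[O:9]`. The step drawn here, read from left to right, is a 1,5-shift of an acyl group between the two oxygens of an enol ester of a 1,3-dicarbonyl compound. Start at the acyl carbon, C7. It carries a doubly bonded oxygen that stays out of the change, and a methylene group whose other neighbour is the oxygen of an acetate ester. That whole side chain, from C7 out to the acetate, is the acyl group of the step. In the reactant, C7 is tied through O9 to C8, the enol carbon. C8 also bears a methyl group and is doubly bonded to C4, a carbon with one hydrogen. C4 is singly bonded to C3, a ketone carbon that bears a trifluoromethyl group and the carbonyl oxygen O5. The chain O9, C8, C4, C3, O5 therefore runs from the ester oxygen to the ketone oxygen, with the methyl group on one inner carbon and the trifluoromethyl group on the other. Now the bonds. O5-C7 forms and O9-C7 breaks. The other four changes lie in the chain: C3-C4 rises to a double bond, C8-O9 rises to a double bond, O5-C3 drops to a single bond, and C4-C8 drops to a single bond. No carbon-carbon bond forms or breaks, and C4 keeps its hydrogen. The methyl, trifluoromethyl, methylene and acetate groups are untouched. In the product, `C[C:8](=[O:9])/[CH:4]=[C:3](\[O:5][C:7](=O)COC(C)=O)C(F)(F)F`, the enol ester oxygen O5 stands on C3 beside the trifluoromethyl group, and C8 is the carbonyl carbon of a methyl ketone. Barriers from the reactant at its lowest located minimum, in electronic energy, in the gas phase, on geometries optimised at B3LYP-D3(BJ)/def2-SVP. From B3LYP/def2-SVP to B3LYP-D3(BJ)/def2-SVP this step's barrier goes from 15.7 kcal/mol to 14.0 kcal/mol: by -1.7 kcal/mol. Over 160 steps of the class, computed alike, that change has a median of -0.1 kcal/mol; its middle eight tenths run from -1.7 kcal/mol to +0.3 kcal/mol: this step lies at the lower edge of that span. A small median move, -0.1 kcal/mol: on a next step of this class computed alike allow for 1.6 kcal/mol around the barrier at B3LYP/def2-SVP with the median added: so near the sum came to the barrier at B3LYP-D3(BJ)/def2-SVP in eight of ten or more of these steps. For this step the sum is 15.6 kcal/mol and the barrier at B3LYP-D3(BJ)/def2-SVP 14.0 kcal/mol: 1.6 kcal/mol apart, within the allowance.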